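How high is the barrier to turning the amide bond in this molecule? The drawing is the place to begin: `[c:8]1([cH:1]c(C)[nH]c1C)[NH:6][C:5](=[O:4])[c:2]1c(C)nc(NC(OC(C)(C)C)=O)[s:3]1`. The motion is a turn around the bond from carbon to nitrogen in an N-aryl amide. The moving part is the C5-N6 bond, and the groups at its ends sweep past each other as it turns. The carbonyl carbon C5 carries O4 and the thiazole carbon C2, whose ring neighbours are S3 and a carbon bearing a methyl group. The nitrogen N6 carries H6 and the pyrrole carbon C8, whose ring neighbours are C1, which bears a hydrogen, and a carbon bearing a methyl group. Away from the axis, a carbamate with a tert-butyl ester sits on the thiazole carbon between S3 and the ring nitrogen. The neural network potential OrbMol v2 provided both geometries and energies. The drawing leaves several questions open. Which group faces O4 at each point? Does the C5-N6 bond stretch as it turns? Does N6 keep its substituents in one plane at the top? How do the pyrrole and thiazole rings turn against the amide group along the way? The shape comes first. H6 and C8 trade places: H6 is on the side of O4 at the start, C8 at the end. The torsion O4-C5-N6-H6 is about 5° at the start, 67° at the saddle point and about -170° at the end. The torsion angle O4-C5-N6-C8 goes from about -170° through -57° at the transition state to about -5°. At the transition state H6 and C8 straddle the carbonyl plane and lean toward O4. The potential approximates ωB97M-V/def2-TZVPD. C5-N6 goes from 1.37 Å at the start to 1.45 Å at the saddle point and to 1.37 Å at the end. The angle sum at N6 moves from 360° through about 335° at the transition state to 358°. The twist about C8-N6 (zero when flat) reads about 85° at the saddle, against about 70° at the start and about 55° at the end. At the saddle point the tilt about C5-C2, counted from flat, comes to about 0°; it is about 20° at the start and about 25° at the end. Barriers count from the starting minimum, as gas-phase electronic energy. The rotation takes a climb of 14.8 kcal/mol to the saddle point. The barrier rests on a single starting conformer. The path also carries a return barrier of 13.3 kcal/mol. The end lies 1.5 kcal/mol above the start. Just one of the two ways over the top was calculated.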